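I start from the groups on the reacting atoms, and I read them off this drawing: `C/[N+:3]([CH2-:8])=[CH:6]/[C:7](C)=[O:5].CC(=O)N[CH:10]=[CH2:2]>>CC(=O)N[C@@H:10]1[CH2:8][N:3](C)[C@@H:6]([C:7](C)=[O:5])[CH2:2]1`. I take the left reactant atom by atom. C8 is a methylene end with a formal negative charge. It sits on N3. N3 has a formal positive charge and carries a methyl group. C6 is the other reacting atom of this reactant. It holds one hydrogen and an acetyl group. C7 is the carbonyl carbon of that acetyl group, and O5 is its oxygen. So a carbonyl stands right next to C6.

Now the right reactant. C2 is a plain methylene end. C10 holds one hydrogen and the nitrogen of the acetamido group. C2 and C10 share the double bond.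

Across the arrow, C6 is bonded to C2 and C8 is bonded to C10. The labels settle which end meets which. Two bonds form: C6-C2 and C8-C10. C2-C10 drops to a single bond, and so does N3-C6. The product is a five-membered ring with one nitrogen in it. The acetyl group and the acetamido group stay on that ring. I commit to that reading before any number.

As drawn, from left to right, this step is a 1,3-dipolar cycloaddition of an azomethine ylide to an alkene.

Two conventions come next, and I fix them now. The charges are IAO charges and the bond orders are of Wiberg's kind, in the IAO basis. Unless something else is named, barriers are counted from the complex of the two partners and given in electronic energy, in the gas phase, at B3LYP-D3(BJ)/def2-SVP.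

Along the path the bonds change in one stage. In the calculation the transition state is endo, and in it the C7-O5 carbonyl group is s-cis to the reacting N3-C6 double bond. Where on the path does it lie? 45% of the stretch of the path in which the bonds change lies before the transition state.

The atoms to watch there are C6, C2, C8 and C10. Once 45% of the stretch of the path in which the bonds change lies behind, the electronic energy at B3LYP-D3(BJ)/def2-SVP in the gas phase has come to 16.9 kcal/mol above the complex of the two partners; C6-C2 measures 2.36 Å (bond order 0.31), C8-C10 measures 2.24 Å (0.36).

How high is the barrier? The calculation gives a barrier of 16.9 kcal/mol at B3LYP-D3(BJ)/def2-SVP in the gas phase, in electronic energy, above the complex of the two partners. Beside it stands a barrier of 19.5 kcal/mol at ωB97M-V/def2-TZVP//B3LYP-D3(BJ)/def2-SVP in the gas phase, in electronic energy, above the complex of the two partners.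

How far have the bond changes come at the transition state? Judged by how far the bond changes have come at the transition state, 34% on average (under 40% early, over 60% late), the transition state is early; the per cent of the stretch says where it lies on the way, which is another measure.

Now I return to C6-C2 and C8-C10 once more. Once 74% of the stretch of the path in which the bonds change lies behind, the electronic energy at B3LYP-D3(BJ)/def2-SVP in the gas phase has come to 1.6 kcal/mol above the complex of the two partners; C6-C2 measures 2.03 Å (bond order 0.69), C8-C10 measures 1.83 Å (0.79).

At 74% of that stretch the path is not yet at its end: the energy there lies 34.2 kcal/mol above the minimum at the product end of the path. The whole step has a -32.6 kcal/mol reaction energy at B3LYP-D3(BJ)/def2-SVP in the gas phase, in electronic energy, between the minima at the two ends of the path. On the same geometries the more reliable ωB97M-V/def2-TZVP gives this step a reaction energy of -41.8 kcal/mol.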